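Which groups sit on or next to the reacting atoms of this step? The reaction as drawn is `CC(C)(C)[C@@H:5]([CH:1]=[CH2:2])[O:6][C:9](C(F)(F)F)=[NH:8]>>CC(C)(C)/[CH:5]=[CH:1]\[CH2:2][NH:8][C:9](C(F)(F)F)=[O:6]`. As drawn, from left to right, this step is a [3,3]-sigmatropic rearrangement of an allylic imidate to an amide (the Overman type).

What does the left side hold? It is one neutral molecule, `CC(C)(C)[C@@H:5]([CH:1]=[CH2:2])[O:6][C:9](C(F)(F)F)=[NH:8]`. C5 carries a tert-butyl group, one hydrogen and O6, and it is also bonded to the vinyl group made up of C1 and C2, with C2 as the methylene end. C5 is a stereocentre as drawn. O6 links C5 to C9, and C9 bears a trifluoromethyl group and a double bond to N8, which has one hydrogen.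

What stands on the right? The product is an amide, `CC(C)(C)/[CH:5]=[CH:1]\[CH2:2][NH:8][C:9](C(F)(F)F)=[O:6]`. The trifluoromethyl group sits on its carbonyl carbon C9, and its nitrogen N8 bears one hydrogen and the methylene carbon C2. At the far end of the chain, C5 has the tert-butyl group and one hydrogen, and it is an alkene carbon. The tert-butyl group and C2 are drawn cis across that alkene.

Which bonds are new, and which are gone? N8-C2 is the new bond, and O6-C5 is lost. C9-O6 rises to a double bond, and C5-C1 rises to a double bond. N8-C9 drops to a single bond, and C1-C2 drops to a single bond.

A reaction energy is the difference between the reactant and the product, each at its lowest located minimum; the geometries come from B3LYP-D3(BJ)/def2-SVP and stay the same at both levels; electronic energies in the gas phase are used throughout.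

The reaction energy of this step is -14.8 kcal/mol at B3LYP-D3(BJ)/def2-SVP, -11.3 kcal/mol at ωB97M-V/def2-TZVP; the shift is +3.5 kcal/mol.

In this class, with 279 steps counted, the same change of level shifts the reaction energy by +2.6 kcal/mol in the median, by +0.6 kcal/mol to +4.7 kcal/mol in eight of ten; among those counted, this step lies inside that span.

For a further step in this class, the estimate of the reaction energy at ωB97M-V/def2-TZVP is the value at B3LYP-D3(BJ)/def2-SVP plus 2.6 kcal/mol, give or take 2.1 kcal/mol, that span's farthest reach from its median; the margin tells how well the one level can stand in for the other in this class, not how accurate either is.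

Applied to this step, the rule turns -14.8 kcal/mol into -12.2 kcal/mol (plus 2.6 kcal/mol); the value computed at ωB97M-V/def2-TZVP is -11.3 kcal/mol; 0.9 kcal/mol apart, inside the margin.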